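Three bonds to track in `O=CC[C:2](CC=O)=[O+:7][O-:1].C1CC1C[OH:3]>>O=CC[C:2](CC=O)([O:7][OH:1])[O:3]CC1CC1`: C2-O3 forms, O1-H3 forms, O3-H3 breaks. As drawn, from left to right, this step is an addition of the O-H bond of a single water or alcohol molecule across a carbonyl oxide, computed in the gas phase. Partner A is `O=CC[C:2](CC=O)=[O+:7][O-:1]`, which bears O1, C2 and O7, and partner B is `[OH:3]CC1CC1`, which bears O3 and H3.

Reading the drawing: C2 is joined to O7 by a double bond and carries two identical arms, each a methylene capped by an aldehyde group. O7 bears the formal plus charge, and O1, bonded to it, bears the formal minus. Partner B has no formal charge. Its O3 is bonded to H3 on one side and to a methylene on the other. That methylene carries a three-membered ring. In the product C2 holds O3 and O7, O7 holds O1, and O1 holds the former H3. C2-O7 drops to a single bond, and C2 ends up with four single bonds.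

Open questions for later me. When O3 reaches C2, does H3 cross to O1 in the same event, or does a separate stage come in? Where do the three atoms stand at the saddle point? Which partner hands over electrons? How high is the climb, and where does the step end?

Along the path the bonds change in one stage, and along the path O1-H3 and O3-H3 change together. The transition state has a single imaginary frequency of 395i cm-1 and lengths of 1.99 Å for C2-O3 and 1.45 Å for O1-H3 and 1.08 Å for O3-H3 at the transition state. What does the imaginary mode move: the heavy atoms at C2-O3, or the hydrogen on its way between O3 and O1? Of the stretching of the three forming and breaking bonds in the imaginary mode, O1-H3 makes up 64%.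

Charges are IAO charges and bond orders are Wiberg bond orders in the IAO basis, at B3LYP-D3(BJ)/def2-SVP. How far has each bond come by this point? C2-O3 has made 36% of its change in bond order at the transition state, O1-H3 has made 25% of its change in bond order, and O3-H3 has made 23% of its change in bond order. At the transition state, O1-H3 and O3-H3 are about equally far along. The three forming and breaking bonds have made 28% of their change in bond order on average at the transition state, and this is an early transition state. The drawn double bond appears as C2-O7 with a bond order of 1.33 at the transition state.

Now the direction of electron flow. Partner B has given up 0.08 e of charge at the transition state, and the gap from the HOMO of partner B to the LUMO of partner A at B3LYP-D3(BJ)/def2-SVP, 5.0 eV, is smaller than the gap from the HOMO of partner A to the LUMO of partner B at B3LYP-D3(BJ)/def2-SVP, 8.0 eV.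

Then the energies. The level is B3LYP-D3(BJ)/def2-TZVP//B3LYP-D3(BJ)/def2-SVP in the gas phase, the energies are given in free energy (low modes after Grimme, 1 atm) and a barrier is counted from the complex of the two partners, unless something else is named. In the calculation the climb to this saddle point is an 8.8 kcal/mol barrier in free energy (low modes after Grimme, 1 atm) above the complex of the two partners at B3LYP-D3(BJ)/def2-TZVP//B3LYP-D3(BJ)/def2-SVP in the gas phase. The step closes with a reaction energy of -23.6 kcal/mol in free energy (low modes after Grimme, 1 atm) between the minima at the two ends of the path at B3LYP-D3(BJ)/def2-TZVP//B3LYP-D3(BJ)/def2-SVP in the gas phase.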